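`c1cc([C:6]#[N+:8][S-:9])ccc1C1CC1.Br[C:4]#[CH:1]`

Two bonds have to be made, C6-C4 and S9-C1, and you can find both ends of each in the reaction as drawn: `c1cc([C:6]#[N+:8][S-:9])ccc1C1CC1.Br[C:4]#[CH:1]>>Br[c:4]1[c:6](-c2ccc(C3CC3)cc2)[n:8][s:9][cH:1]1`. As drawn, from left to right, this step is a 1,3-dipolar cycloaddition of a nitrile sulfide to an alkyne.

What are the two molecules? On the left stands the nitrile sulfide, with a chain of three atoms, C6, N8 and S9, at its reacting end. C6 is triply bonded to N8, and N8 is singly bonded to S9. N8 carries a formal plus charge and S9 a formal minus charge. Beside it stands the alkyne, which has just two carbons, C4 and C1, joined by a triple bond.

What sits on the reacting atoms? C6 carries a benzene ring, and that ring bears a cyclopropyl group para to C6. C4 carries a bromine atom and C1 a hydrogen atom. N8 and S9 carry no group at all: each is bonded only within the chain.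

Which end meets which? C6 bonds to C4, the carbon with the bromine, and S9 bonds to C1, the carbon with the hydrogen. C6-C4 and S9-C1 form in the same step. The carbon with the benzene ring and the carbon with the bromine therefore end up as neighbours.

And what breaks? As drawn, nothing does: every bond of the two reactants is still there in the product. What alters is the order of two of them. C6-N8 is drawn triple on the left and stands as a ring bond on the right, and its order goes down. C4-C1 is also drawn triple on the left and also stands as a ring bond on the right, and its order goes down too.

Now look at the product. It carries a five-membered ring of three carbons, one nitrogen and one sulfur. Walk round it and you pass C4, C6, N8, S9 and C1, then C4 again. The bromine stays on C4, the hydrogen stays on C1, and the benzene ring stays on C6 with its cyclopropyl group. You will also see that the product is drawn with no formal charges on N8 and S9.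

A bond's progress is the share made of its change in Wiberg bond order from end to end of the path; the energies, electronic, in the gas phase, at B3LYP-D3(BJ)/def2-SVP, count from the complex of the two partners. The step has a barrier of 15.1 kcal/mol and a reaction energy of -74.9 kcal/mol. At the saddle point C6-C4 measures 2.39 Å (bond order 0.20) and S9-C1 measures 2.66 Å (bond order 0.26). At the saddle point the two forming bonds have come 19% of their way on the mean; its class, 205 steps computed alike, has a median of 18%, with eight of ten from 16% to 20%: this step lies at the upper edge of that span, within a point of its end. Cut in two at their median reaction energy, -75.4 kcal/mol, these steps part so: the more downhill half has its saddle points at a median of 17%, the other half at 19%: in this class the bonds have come less far at the saddle points of the more downhill steps; this step is of the less downhill half. From class to class: of the 87 classes computed alike, the third whose median reaction energies are the most downhill (-107.9 kcal/mol to -31.5 kcal/mol) has its classes' saddle points at a median of 27%, the middle third 39%, the third at the uphill end (-9.5 kcal/mol to +39.7 kcal/mol) 51%; this step's class, at -75.4 kcal/mol, is of the first third; for related steps textbooks know this direction, the more downhill the earlier the saddle point, as the Hammond postulate. Eight of ten or more of the steps of this step's class keep within 2 points of its median; allow for as much on a next step of the class; less far the more downhill that next step is. B3LYP-D3(BJ)/def2-SVP puts this step's reaction energy too high: on the same geometries ωB97M-V/def2-TZVP gives -83.2 kcal/mol. At ωB97M-V/def2-TZVP the median reaction energy for this step's class would be about -83 kcal/mol in place of -75.4 kcal/mol.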